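`O=[S:8]1(=O)[CH2:3][CH:2]=[CH:7][C@H:5]1F>>O=[S:8]=O.F/[CH:5]=[CH:7]\[CH:2]=[CH2:3]`

`O=[S:8]1(=O)[CH2:3][CH:2]=[CH:7][C@H:5]1c1ccccc1F>>O=[S:8]=O.Fc1ccccc1/[CH:5]=[CH:7]\[CH:2]=[CH2:3]`

Taken from left to right as drawn, each of the two reactions is a cheletropic loss of sulfur dioxide from a 3-sulfolene to a diene.

The fluoro member and the 2-fluorophenyl member start from the same kind of molecule on the left-hand side: a five-membered ring of S8, C3, C2, C7 and C5, with two oxygens on S8 and a carbon-carbon double bond between C2 and C7. Both have two molecules on the right-hand side: sulfur dioxide, identical in the two reactions, and an open-chain diene running C3, C2, C7, C5. The bond changes are shared as well. C3-S8 breaks and C5-S8 breaks, so the sulfur is gone from the ring and the four carbons remain as a chain. C3-C2 rises to a double bond. C7-C5 rises to a double bond. C2-C7 drops to a single bond. One group tells the two reactions apart. In the fluoro member it is a fluorine atom; in the 2-fluorophenyl member it is a benzene ring with fluorine on the carbon next to the point of attachment. On the left-hand side that group sits directly on C5, the ring carbon bonded to S8. On the right-hand side it is still on C5, now the opposite end of the diene from C3.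

At neither level is a structure relaxed again: reactants and products stand as optimised at B3LYP-D3(BJ)/def2-SVP; a reaction energy is, for both members, the difference between the separate, relaxed molecules of the two sides, left-hand side subtracted from right-hand side; neither the kind of energy nor the medium changes: each number is an electronic reaction energy in the gas phase; a difference of 1.0 kcal/mol or less is too close to call; above that, the lower reaction energy is the more negative or less positive one.

For the reaction energy at B3LYP/def2-SVP the calculation returns -7.3 kcal/mol for the fluoro member and -2.4 kcal/mol for the 2-fluorophenyl member: a difference of 4.9 kcal/mol, and the fluoro member lies lower.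

At B3LYP-D3(BJ)/def2-SVP, -0.7 kcal/mol is computed as the reaction energy of the fluoro member, 6.3 kcal/mol as that of the 2-fluorophenyl member; the two differ by 7.0 kcal/mol, with the fluoro member the lower.

The difference, the 2-fluorophenyl member's reaction energy less the fluoro member's, is what a formal exchange would cost or give: the 2-fluorophenyl member's reaction forwards together with the fluoro member's backwards.

The fluoro member's reaction energy shifts by +6.6 kcal/mol between B3LYP/def2-SVP and B3LYP-D3(BJ)/def2-SVP; the 2-fluorophenyl member's shifts by +8.7 kcal/mol; that takes the difference from +4.9 kcal/mol to +7.0 kcal/mol: a change of 2.1 kcal/mol.

The count for this class covers 438 pairs built from 294 reactions: signs aside, the median is 7.8 kcal/mol for a reaction energy's shift and 0.4 kcal/mol for a difference's change, and 1.1 kcal/mol bounds the change in eight pairs out of ten; 334 pairs can be ranked at B3LYP/def2-SVP, and at B3LYP-D3(BJ)/def2-SVP the ranking is unchanged in 312, reversed in none and lost, as too close, in 22; the pairs counted for the class include this pair.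

If a pair is a new one of this class, estimate the difference at B3LYP-D3(BJ)/def2-SVP by the one at B3LYP/def2-SVP; eight times out of ten the two lie within 1.1 kcal/mol; of the 334 ranked pairs the ranking survives in 312; one reaction energy alone shifts by 7.8 kcal/mol in the median, at least double the 0.4 kcal/mol of a difference; what is measured is the change of level, not the error of either level.

This pair: a change of 2.1 kcal/mol in the difference, outside the 1.1 kcal/mol that covers eight pairs in ten; the fluoro member stays the lower member, at B3LYP/def2-SVP and at B3LYP-D3(BJ)/def2-SVP.

How often such an estimate holds was counted on some computed cases of the class; for further cases it may hold less often.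

On the same geometries the more reliable ωB97M-V/def2-TZVP gives reaction energies of +10.8 kcal/mol for the fluoro member and +15.4 kcal/mol for the 2-fluorophenyl member. In electronic energy the step for the fluoro member is therefore uphill, not downhill.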